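`C[C@@H:1](c1ncco1)[OH:3].C/[CH:7]=[N:9]/C`

The bonds at stake are H1-C1, O3-H3, H1-C7 and H3-N9 in `C[C@@H:1](c1ncco1)[OH:3].C/[CH:7]=[N:9]/C>>C[C:1](c1ncco1)=[O:3].C[CH2:7][NH:9]C`. The step drawn here, read from left to right, is an uncatalysed transfer of two hydrogens from an alcohol to an imine. The alcohol is `C[C@H:1]([OH:3])c1ncco1`. Its carbon C1 carries a methyl group, the hydroxyl oxygen O3, the hydrogen H1 and a carbon of a five-membered ring, and that ring carbon stands between the ring nitrogen and the ring oxygen. These four different groups give C1 one configuration as drawn. The imine is `C/[CH:7]=[N:9]/C`: C7 carries a methyl group and one hydrogen, and N9 carries a methyl group. H1-C1 breaks and H1 passes from C1 to C7, where H1-C7 forms. O3-H3 breaks and H3 passes from O3 to N9, where H3-N9 forms. C1-O3 rises to a double bond, giving the ketone `C[C:1](=[O:3])c1ncco1`, in which C1 is bound to the methyl group, O3 and the ring carbon. C7-N9 drops to a single bond, giving the amine `C[CH2:7][NH:9]C`, in which C7 is the methylene of an ethyl group and N9 carries that ethyl group, a methyl group and the former H3. A solvent model enters by single points alone, on the geometries optimised in the gas phase; barriers are told in electronic energy, at B3LYP-D3(BJ)/def2-SVP; a barrier is counted from the separated molecules. This step has a barrier of 18.4 kcal/mol in the gas phase and one of 18.0 kcal/mol in a conductor-like polarizable continuum model of toluene, and the shift is -0.4 kcal/mol. With 167 steps of this class counted, the shift of the barrier has +0.8 kcal/mol as its median and +0.4 kcal/mol to +1.1 kcal/mol as the span of eight in ten; this step, itself counted, lies below that span. If a further step of this class is in question, the barrier in the conductor-like model of toluene is estimated as the one in the gas phase plus 0.8 kcal/mol, the margin being 0.4 kcal/mol, the farthest that the span runs from its median; such a margin leaves the continuum model's own error aside. On the present step 18.4 kcal/mol plus 0.8 kcal/mol comes out at 19.2 kcal/mol, beside 18.0 kcal/mol computed in the conductor-like model of toluene, a distance of 1.2 kcal/mol, outside the margin; the barrier in the gas phase, left as it is, lies 0.4 kcal/mol from the value computed in the conductor-like model of toluene: nearer than the rule's estimate. With the geometries unchanged, a better level, ωB97M-V/def2-TZVP, gives this step a gas-phase barrier of 29.2 kcal/mol.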